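The azide `C=C[N:2]=[N+:7]=[N-:4]` carries a vinyl group on N2, and its chain runs from N2 through the central N7 to the terminal N4. As drawn, N7 has the formal positive charge and N4 the formal negative charge. The alkene `C[C:5]([N+](=O)[O-])=[CH2:3]` has its double bond between C5 and C3: C5 bears a methyl group and a nitro group, and C3 is a methylene end with two hydrogens. Each molecule therefore has a substituted end and an unsubstituted end. The two ends of the azide chain can meet the two ends of the double bond in two ways, and both ways close a five-membered ring of N2, N7, N4, C3 and C5.

On the substituted carbon at substituted nitrogen path, `C=C[N:2]=[N+:7]=[N-:4].C[C:5]([N+](=O)[O-])=[CH2:3]>>C=C[N:2]1[N:7]=[N:4][CH2:3][C@@:5]1(C)[N+](=O)[O-]`, N2-C5 and N4-C3 form. The product `C=CN1N=NC[C@@]1(C)[N+](=O)[O-]` has the carbon with the methyl and nitro groups joined to the vinyl-bearing nitrogen. On the substituted carbon at terminal nitrogen path, `C=C[N:2]=[N+:7]=[N-:4].C[C:5]([N+](=O)[O-])=[CH2:3]>>C=C[N:2]1[N:7]=[N:4][C@@:5](C)([N+](=O)[O-])[CH2:3]1`, N2-C3 and N4-C5 form. The product `C=C[N:2]1[CH2:3][C@:5](C)([N+](=O)[O-])[N:4]=[N:7]1` has the ring methylene joined to the vinyl-bearing nitrogen, and the carbon with the methyl and nitro groups joined to N4. Two bonds form on each path, and the double bonds between C5 and C3 and between N2 and N7 drop to single bonds. The vinyl, methyl and nitro groups stay in place as substituents on the new ring.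

What charges do the reacting atoms carry at each transition state? How high is each barrier? In what do the two transition states differ, and how do the two products stand in energy?

On the substituted carbon at substituted nitrogen path, the reacting atoms form a ring of five atoms at the transition state. In what follows, by bond order is meant the Wiberg bond order in the IAO basis, by charge the IAO charge, at B3LYP-D3(BJ)/def2-SVP. The optimised saddle point has N2 with a charge of -0.17 e at the transition state of the substituted carbon at substituted nitrogen path, C5 with a charge of 0.08 e and C3 with a charge of -0.27 e. The other saddle point has N2 with a charge of -0.15 e at the transition state of the substituted carbon at terminal nitrogen path, C3 with a charge of -0.23 e and C5 with a charge of 0.03 e.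

Next come the energies of these two structures. Throughout, barriers are counted from the separated molecules; unless something else is named they are given in electronic energy, in the gas phase, at ωB97M-V/def2-TZVP//B3LYP-D3(BJ)/def2-SVP. Set side by side, the barrier in electronic energy above the separated molecules at ωB97M-V/def2-TZVP//B3LYP-D3(BJ)/def2-SVP in the gas phase on the substituted carbon at substituted nitrogen path, 18.6 kcal/mol, and that on the substituted carbon at terminal nitrogen path, 18.0 kcal/mol, are about the same. As a single gap, the barrier in electronic energy above the separated molecules at ωB97M-V/def2-TZVP//B3LYP-D3(BJ)/def2-SVP in the gas phase of the substituted carbon at terminal nitrogen path and that of the substituted carbon at substituted nitrogen path lie 0.6 kcal/mol apart, which counts as about the same. For the verdict, the substituted carbon at terminal nitrogen path and the substituted carbon at substituted nitrogen path lie too close to name a winner.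

Where do the two saddle points stand on the way from the separated molecules to the rings? In the calculation, the transition state is early in both paths. How do the two structures compare in the progress of their forming bonds and in the charge on the terminal nitrogen? Here, the two paths are about the same in the mean share of their change in bond order that the two forming bonds have made and the charge on N4, all at the transition state. The two forming bonds of each path can also be set against each other: the synchronicity at the transition state of the substituted carbon at terminal nitrogen path, 0.87, is larger than that at the transition state of the substituted carbon at substituted nitrogen path, 0.80.

The two ring products can be placed beside each other as well, and for them the reaction energy in electronic energy between the separate, relaxed molecules of the two sides at ωB97M-V/def2-TZVP//B3LYP-D3(BJ)/def2-SVP in the gas phase on the substituted carbon at substituted nitrogen path, -31.8 kcal/mol, and that on the substituted carbon at terminal nitrogen path, -32.0 kcal/mol, are about the same. For the method behind the geometries, the barrier in electronic energy above the separated molecules at B3LYP-D3(BJ)/def2-SVP in the gas phase on the substituted carbon at substituted nitrogen path, 12.3 kcal/mol, and that on the substituted carbon at terminal nitrogen path, 12.1 kcal/mol, are about the same.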